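Two bonds have to be made in `COC(=O)[C:7]#[N+:1][N-:6]C.COC[C:2](C)=[CH2:9]>>COC[C@:2]1(C)[C:7](C(=O)OC)=[N:1][N:6](C)[CH2:9]1`: C7-C2 and N6-C9. As drawn, no bond breaks outright. C2-C9 drops to a single bond. C7-N1 drops from triple to double as drawn. As drawn, from left to right, this step is a 1,3-dipolar cycloaddition of a nitrile imine to an alkene.

Now I place the groups. C7 carries the ester group, and N6 carries a methyl group. C2 carries a methyl group and a methoxymethyl group, and C9 is the methylene end. N1 stands between C7 and N6. The ring of the product holds C2, C7, N1, N6 and C9, five atoms in all. At the saddle point the reacting atoms form a ring of five atoms.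

The saddle point and the minima on both sides were optimised at B3LYP-D3(BJ)/def2-SVP. That is the geometry's own level. Every other level here is a single point on those structures. I put two questions and leave them open for now. How high is the barrier? How far does that number differ from level to level?

I start at the geometry's own level. Energies are given in electronic energy at B3LYP-D3(BJ)/def2-SVP in the gas phase and a barrier is counted from the separated molecules, unless something else is named. The calculation gives a barrier of 4.3 kcal/mol at B3LYP-D3(BJ)/def2-SVP in the gas phase, in electronic energy, above the separated molecules. For the whole step it has a -69.6 kcal/mol reaction energy at B3LYP-D3(BJ)/def2-SVP in the gas phase, in electronic energy, between the separate, relaxed molecules of the two sides.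

Now I keep the functional and change the basis set. The single point at B3LYP-D3(BJ)/def2-TZVP has a barrier of 8.1 kcal/mol at B3LYP-D3(BJ)/def2-TZVP//B3LYP-D3(BJ)/def2-SVP in the gas phase, in electronic energy, above the separated molecules. The step there comes with a -60.7 kcal/mol reaction energy at B3LYP-D3(BJ)/def2-TZVP//B3LYP-D3(BJ)/def2-SVP in the gas phase, in electronic energy, between the separate, relaxed molecules of the two sides. I note the shift: in electronic energy in the gas phase, the change from B3LYP-D3(BJ)/def2-SVP to B3LYP-D3(BJ)/def2-TZVP//B3LYP-D3(BJ)/def2-SVP raises the barrier, counted from the separated molecules, by 3.8 kcal/mol.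

Next I keep that basis set and change the functional. This single point has a barrier of 11.4 kcal/mol at ωB97X-D/def2-TZVP//B3LYP-D3(BJ)/def2-SVP in the gas phase, in electronic energy, above the separated molecules. The step comes with a -69.5 kcal/mol reaction energy at ωB97X-D/def2-TZVP//B3LYP-D3(BJ)/def2-SVP in the gas phase, in electronic energy, between the separate, relaxed molecules of the two sides. I note this shift too: in electronic energy in the gas phase, the change from B3LYP-D3(BJ)/def2-SVP to ωB97X-D/def2-TZVP//B3LYP-D3(BJ)/def2-SVP raises the barrier, counted from the separated molecules, by 7.1 kcal/mol.

One level remains, with a third basis set. Its single point has a barrier of 11.8 kcal/mol at B3LYP/6-31G(d)//B3LYP-D3(BJ)/def2-SVP in the gas phase, in electronic energy, above the separated molecules. The step comes with a -60.5 kcal/mol reaction energy at B3LYP/6-31G(d)//B3LYP-D3(BJ)/def2-SVP in the gas phase, in electronic energy, between the separate, relaxed molecules of the two sides. The final shift is this: in electronic energy in the gas phase, the change from B3LYP-D3(BJ)/def2-SVP to B3LYP/6-31G(d)//B3LYP-D3(BJ)/def2-SVP raises the barrier, counted from the separated molecules, by 7.5 kcal/mol.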